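`CC[C@H]1[C@H](C)[C@@H:5]2[CH:8]=[CH:6][C@H:1]1[C:4](=O)[O:3]2`

The bonds to watch are C1-C4 and C5-O3, in this reaction: `CC[C@H]1[C@H](C)[C@@H:5]2[CH:8]=[CH:6][C@H:1]1[C:4](=O)[O:3]2>>O=[C:4]=[O:3].CC[C@H]1[C@H](C)[CH:5]=[CH:8][CH:6]=[CH:1]1`. As drawn, from left to right, this step is a retro-Diels-Alder loss of carbon dioxide from the bicyclic adduct of a 2-pyrone and an alkene. C1-C4 breaks and C5-O3 breaks, and no new bond joins atoms that stand apart in the reactant. The reactant `CC[C@H]1[C@H](C)[C@@H:5]2[CH:8]=[CH:6][C@H:1]1[C:4](=O)[O:3]2` has C1 and C5 as bridgeheads, with three two-atom bridges between them. One bridge is C6 and C8, joined by a double bond. One is the ester link, with C4 bearing the carbonyl oxygen and bonded to O3. The third is a pair of saturated ring carbons, the one on C1 bearing an ethyl group and the one on C5 bearing a methyl group. Each bridgehead carries one hydrogen. O3-C4 rises to a double bond, and C4 and O3 with the carbonyl oxygen make up carbon dioxide, `O=C=O`. C1-C6 rises to a double bond, C8-C5 rises to a double bond, and C6-C8 drops to a single bond. The other product, `CC[C@@H]1[CH:1]=[CH:6][CH:8]=[CH:5][C@H]1C`, is a cyclohexadiene whose diene runs from C1 through C6 and C8 to C5. The zero of every barrier is the reactant at its lowest located minimum; all barriers rest on electronic energies from B3LYP-D3(BJ)/def2-SVP; nothing was optimised in a solvent model: the gas-phase geometries are kept, and the energy in such a model is computed on them as they are. For this step the calculation gives a barrier of 32.2 kcal/mol in the gas phase and of 31.1 kcal/mol in a conductor-like polarizable continuum model of toluene, a shift of -1.1 kcal/mol with the change of medium. Among the steps counted for the class, 400 in all, the same change of medium shifts the barrier by -0.9 kcal/mol in the median, and by -1.2 kcal/mol to -0.3 kcal/mol in eight of ten; this step is one of the counted; it lies within that span. When a further step of the class is taken up, to get the barrier in the conductor-like model of toluene, take 0.9 kcal/mol off the one in the gas phase; the margin on that is 0.6 kcal/mol, the span's greatest distance from the median; such a margin leaves the continuum model's own error aside; more than half of the median shift is margin here (0.6 kcal/mol of 0.9 kcal/mol): the direction carries to a further step, the size much less so. For the step at hand, 32.2 kcal/mol less 0.9 kcal/mol gives 31.3 kcal/mol, while the conductor-like model of toluene gives 31.1 kcal/mol; the gap, 0.2 kcal/mol, lies inside the margin; had nothing been taken off, 1.1 kcal/mol would lie between the two.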